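Question: for the loss of water from `CC(C)CC(C)C(=O)O` to give `CC1CC(C)(C)C1=O`, what would one forecast from the structures alone for the barrier, for the key distances and for the look of the transition state, and what does the calculation find?

The labelled reaction is `CC(C[CH:2](C)C)[C:6](=O)[OH:1]>>CC1C[C:2](C)(C)[C:6]1=O.[OH2:1]`. Read off the drawing, the acid carries a hydroxyl oxygen O1 on the carbonyl carbon C6, and further down the chain sits C2, a carbon with two methyl groups and the hydrogen H2. In the product C2 is joined to C6, so a ring of four carbon atoms has closed, and H2 has ended up on O1 as water. Four bonds change: C2-C6 forms, O1-H2 forms, C2-H2 breaks and C6-O1 breaks. At the transition state the reacting atoms C2, H2, O1 and C6 form a ring of four atoms.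

The forecaster's first thought was that this would be a dehydration through a small cycle of sigma bonds, with the hydrogen passed from carbon to oxygen in a geometry it expected to be poorly aligned. The forecaster reasoned that steps of this kind should carry very high barriers in the gas phase. It thought that the two methyl groups on C2 would stabilise whatever positive or radical-like character developed there, and that this should take something off the barrier. The forecaster judged that the reaction should cost energy overall, since strong bonds to hydrogen and oxygen would be traded for a carbon-carbon bond in a small ring and an oxygen-hydrogen bond. The forecaster concluded that the transition state should therefore be late. It expected the carbon-carbon distance to be fairly short already at that point, and it expected the carbon-hydrogen bond to be substantially stretched, with the hydrogen on its way to oxygen.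

Now the calculation, beginning with geometry. At the start the optimised acid has C2-H2 at 1.11 Å at the reactant end of the path and C6-O1 at 1.35 Å. The bond that closes the ring is taken up next: the saddle point shows C2-C6 at 2.08 Å at the transition state, against C2-C6 at 1.54 Å at the product end of the path. On this distance, the blind forecast of 2.05 Å for C2-C6 at the transition state was 0.03 Å too short, which counts as a hit. For the bond that gives up the hydrogen, the optimised saddle point has C2-H2 at 1.49 Å. The forecast of 1.40 Å for C2-H2 was 0.09 Å too short, which counts as a hit. The other two distances of the four-atom ring are O1-H2 at 1.20 Å and C6-O1 at 1.84 Å. The motion across the saddle point belongs to a single imaginary frequency of 1600i cm-1. Within that mode, of the stretching of the four forming and breaking bonds in the imaginary mode, C2-H2 makes up 52%, and of the stretching of the four forming and breaking bonds in the imaginary mode, O1-H2 makes up 47%. As for the path itself, along the path C2-H2 and O1-H2 change together.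

Next comes the energy. A convention is needed here: what follows is electronic energy at ωB97M-V/def2-TZVP on geometries from B3LYP-D3(BJ)/def2-SVP in the gas phase wherever nothing else is named, with each barrier counted from the minimum at the reactant end of the path. The two other functionals are looked at to begin with. The geometry level itself yields an 87.4 kcal/mol barrier in electronic energy above the minimum at the reactant end of the path at B3LYP-D3(BJ)/def2-SVP in the gas phase. A second functional puts in a 91.0 kcal/mol barrier in electronic energy above the minimum at the reactant end of the path at M06-2X/def2-TZVP//B3LYP-D3(BJ)/def2-SVP in the gas phase. The value to be judged is an 89.1 kcal/mol barrier in electronic energy above the minimum at the reactant end of the path at ωB97M-V/def2-TZVP//B3LYP-D3(BJ)/def2-SVP in the gas phase. Set beside it, the blind forecast of 88.0 kcal/mol for the barrier in electronic energy above the minimum at the reactant end of the path at ωB97M-V/def2-TZVP//B3LYP-D3(BJ)/def2-SVP in the gas phase was 1.1 kcal/mol too low, which counts as a hit. Across the whole step the computed balance is a 27.7 kcal/mol reaction energy in electronic energy between the minima at the two ends of the path at ωB97M-V/def2-TZVP//B3LYP-D3(BJ)/def2-SVP in the gas phase.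

What remains is how far each bond has come at the saddle point. To fix terms, bond orders are Wiberg bond orders in the IAO basis and charges are IAO charges, at B3LYP-D3(BJ)/def2-SVP. For the two breaking bonds, C2-H2 has made 68% of its change in bond order at the transition state, and C6-O1 has made 61% of its change in bond order. For the two forming bonds, O1-H2 has made 48% of its change in bond order, and C2-C6 has made 38% of its change in bond order. In pairs, at the transition state, C2-H2 is further along than C2-C6, and at the transition state, C2-C6 is less advanced than C6-O1. Over the set, on average the four forming and breaking bonds stand at 54% of their change in bond order at the transition state. Regarding the position of the saddle point along the path, the blind forecast that the transition state would be late does not hold: this is a central transition state.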